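Notes on a pair, for later. The first reaction: `C[O:10][CH2:4][C:1](C)(N)[N:12]=O>>C[C:1](N)=[CH2:4].C[O:10][N:12]=O`. The second reaction: `C=[C:5](/[C:8](O)=[CH:2]\N)[CH2:6][NH2:9]>>[NH:9]=[CH2:6].C=[C:5]=[C:8](O)[CH2:2]N`.

Start with the first reaction. What goes in is an open-chain molecule built around C1, a carbon with four different substituents: a methyl group, an amino group, a nitroso group attached through N12, and a methoxymethyl arm attached through C4. O10 is the ether oxygen, with a methyl group on one side and C4 on the other. N12 is the nitroso nitrogen, single-bonded to C1 and double-bonded to a terminal oxygen. C4 is a methylene, and its hydrogens stay where they are. The other hydrogens sit on the two methyl groups and on the amino group. So the nitroso group and the methoxy group stand on neighbouring carbons.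

Reading across the arrow, four bonds change. C1-N12 breaks. C4-O10 breaks. O10-N12 forms. C1-C4 rises to a double bond. The reacting atoms form a ring of four atoms at the transition state, running C1, C4, O10, N12 and back to C1. At the end there is a carbon-carbon double bond that was not there at the start, with the amino group and the methyl group on C1: an enamine. There is also a new oxygen-nitrogen single bond, which ties the methoxy group to the nitroso nitrogen and gives methyl nitrite.

The level is ωB97M-V/def2-TZVP on geometries from B3LYP-D3(BJ)/def2-SVP in the gas phase throughout; each barrier is counted from the minimum at the reactant end of the path. Temperature 298.15 K; zero-point and thermal terms from a frequency calculation at B3LYP-D3(BJ)/def2-SVP. From electronic energy to free energy, the first reaction's barrier in kcal/mol reads 64.2 (electronic energy), 61.1 (zero-point energy added), 61.3 (enthalpy), 61.0 (free energy, harmonic, 1 atm), 60.9 (free energy, low modes after Grimme, 1 M).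

Now the second reaction. Its reactant is a diene with a substituent at nearly every position. C5 carries a terminal methylene, an aminomethyl arm through C6, and the link to C8. C8 carries a hydroxyl group and a double bond to C2. C2 carries an amino group and one hydrogen. C6 is a methylene between C5 and N9, and N9 is the nitrogen of a primary amine. H9 is one of the two hydrogens on N9. The remaining hydrogens sit on the terminal methylene, on C6, on the hydroxyl group and on the amino group of C2.

Six bonds change across the arrow. C2-H9 forms. N9-H9 breaks. C6-C5 breaks. C6-N9 rises to a double bond. C8-C5 rises to a double bond. C8-C2 drops to a single bond. The reacting atoms form a ring of six atoms at the transition state, running H9, N9, C6, C5, C8, C2 and back to H9. C6 and N9 end up as methanimine. What stays behind is an allene: the terminal methylene, C5 and C8 stand in a row joined by double bonds. The hydroxyl group is still on C8, and C2 is now a methylene that holds its amino group and the former H9.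

For the second reaction, in kcal/mol: 64.8 in electronic energy, 60.2 with zero-point energy, 60.1 as an enthalpy, 60.0 as a free energy (harmonic, 1 atm), 60.0 as a free energy (low modes after Grimme, 1 M). From 1 atm to 1 M neither free-energy barrier moves: in each reaction one species becomes one saddle point. What is left of the last step once the standard state is set aside, -0.1 in the first reaction and 0.0 kcal/mol in the second, is the low modes' treatment after Grimme.

Back to the drawings. Each reaction cuts two bonds and makes one new one, and each ends with a carbon-carbon double bond that was a single bond at the start. Each reactant has an amino group that survives into a product; the second reactant has a further one, which ends up in the imine. The bonds cut between heavy atoms are of different kinds. In the first reaction they are a carbon-nitrogen and a carbon-oxygen bond, and the carbon chain stays whole. In the second reaction the carbon chain itself is cut. The groups differ as well, with an ether and a nitroso group on one side, and a hydroxyl group and a diene on the other.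

With both drawings in view, in the second reaction a hydrogen is among the atoms whose bonds form or break, in the first reaction none is; both start from one molecule and end as more than one; the two are paired because their electronic barriers lie within 5.0 kcal/mol, their heavy atoms within three, they share no molecule and are not of one class. In electronic energy and in free energy (low modes after Grimme, 1 M) alike the two barriers lie within 1.0 kcal/mol of each other. Zero-point energy gives +1.5, the step to enthalpy +0.3, the step to free energy -0.2 and the last step -0.1 kcal/mol to the first reaction's barrier less the second's: in sum +1.5 kcal/mol, from -0.6 kcal/mol in electronic energy to +0.9 kcal/mol in free energy (low modes after Grimme, 1 M); a plus raises the first reaction's barrier against the second's. The largest of the four parts is that of zero-point energy; among pairs of this kind (a hydrogen at the changing bonds in one reaction alone; both from one molecule to more than one) chosen as this one is, computed alike, in which one step leads at all, it is that step in 81 of every 100. Zero-point energy shifts the second reaction's barrier by -4.6 and the first reaction's by -3.1 kcal/mol; the lower of the two steps is the second reaction's.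

In the second reaction as drawn, N9-H9 is a bond of the amino group on C6, at the end of the aminomethyl arm on C5. As drawn, the first reaction starts with ten bonds to hydrogen, the second with ten. Above 2,500 cm-1 the first reaction has ten modes in the reactant and ten at the saddle point, the second ten and nine; in both the first count equals the number of bonds to hydrogen atoms; the second reaction has one such mode fewer at its saddle point and one bond to hydrogen that breaks, N9-H9; the first reaction has none fewer and none that breaks. Of the two zero-point steps the modes above 2,500 cm-1 give 0.0 in the first reaction and -5.5 kcal/mol in the second, the lower in the second reaction; all other modes together give -3.1 in the first and +0.9 kcal/mol in the second. In this pair, as in 82 of 100 of its kind, the lower zero-point step is that of the reaction with a hydrogen among the atoms whose bonds form or break; here every pair of the kind is counted, whichever step leads, and only the two zero-point steps are compared. The modes above 2,500 cm-1 are the stretches of the bonds to hydrogen; in the second reaction the hydrogen whose bond breaks has no such stretch at the saddle point, and that stretch's zero-point energy comes off the barrier; all other modes together close again 4.0 kcal/mol of the gap of 5.5 kcal/mol that the modes above 2,500 cm-1 put between the two zero-point steps.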